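On seeing `[H]/N=[CH:4]\[CH:2]=[C:5](\C)[O:9]C`, the forecaster reasoned that the methoxy oxygen would have to move across from one carbon to another while propyne is expelled. The drawn structures fix the bookkeeping. O9 sits on C5, C5 is doubly bonded to C2, and C2 is joined to the imine carbon C4. In the products `[H]/N=[CH:4]\[O:9]C` and `C[C:5]#[CH:2]`, O9 is bonded to C4. The bond C4-O9 forms. The bond C2-C4 breaks. The bond C5-O9 breaks as well. The four atoms C4, C2, C5 and O9 make up the ring of the reacting atoms.

The forecaster thought that a ring of this size would force the migrating oxygen to reach both termini through a narrow angle. It reasoned that the pi systems of the enol ether and the imine could align only poorly with the sigma bonds being made and unmade. The forecaster judged that the polarised imine would make C4 able to accept the oxygen, and it thought that the methyl group on C5 would give some help to the developing alkyne carbon. The forecaster argued that turning a trigonal carbon into a linear alkyne carbon should be demanding, and that giving up the bond between oxygen and the enol ether carbon should be demanding too. From these grounds a barrier was guessed. For the geometry, the forecaster pictured the carbon-carbon bond as the more stretched of the two breaking bonds. It reasoned that the oxygen migration would trail the carbon-carbon cleavage, so the carbon-oxygen bond to C5 was expected to be the less stretched one. The forecaster assumed an energetically costly step with rehybridisation toward the alkyne already under way at the saddle point, and it concluded that the transition state should lie late.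

The optimised geometries come next. The carbon-carbon bond starts from a C2-C4 distance of 1.47 Å at the reactant end of the path and reaches a C2-C4 distance of 1.74 Å at the transition state. On this length, the forecast of 2.10 Å for C2-C4 was 0.36 Å too long. The bond from oxygen to the enol ether carbon begins with a C5-O9 distance of 1.35 Å at the reactant end of the path, and the saddle point has a C5-O9 distance of 1.97 Å at the transition state. The forecast of 1.85 Å for C5-O9 was 0.12 Å too short, which counts as a hit. But the guess that C2-C4 would be more stretched than C5-O9 does not hold. The new bond shows a C4-O9 distance of 1.59 Å, against a C4-O9 distance of 1.36 Å at the product end of the path. The saddle point carries a single imaginary frequency of 624i cm-1, and in that motion C5-O9 makes up 42% of the stretching of the three forming and breaking bonds in the imaginary mode.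

The energy is the next question, and a convention is needed for it: unless something else is named, an energy here is an electronic energy at ωB97M-V/def2-TZVP on geometries from B3LYP-D3(BJ)/def2-SVP in the gas phase, and a barrier is counted from the minimum at the reactant end of the path. The calculation gives a barrier of 90.6 kcal/mol in electronic energy above the minimum at the reactant end of the path at ωB97M-V/def2-TZVP//B3LYP-D3(BJ)/def2-SVP in the gas phase. The blind forecast of 55.0 kcal/mol for the barrier in electronic energy above the minimum at the reactant end of the path at ωB97M-V/def2-TZVP//B3LYP-D3(BJ)/def2-SVP in the gas phase was 35.6 kcal/mol too low.

What remains is how far each bond has come at the saddle point. A definition is needed here: by bond order is meant the Wiberg bond order in the IAO basis, by charge the IAO charge, at B3LYP-D3(BJ)/def2-SVP. In these terms C4-O9 has made 63% of its change in bond order at the transition state, and C2-C4 has made 43% of its change in bond order. For the bond from O9 to the enol ether carbon, C5-O9 has made 70% of its change in bond order. The guess that the oxygen migration would trail the carbon-carbon cleavage therefore does not hold. Over all of them, the three forming and breaking bonds have made 59% of their change in bond order on average. Regarding the place of the saddle point on the path, the blind forecast that the transition state would be late does not hold: the saddle point is central.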